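At the reactant end of the path, before any bond has started to change, the step stands as a single neutral molecule with the whole reaction still to come: `C[N:1]1[C:9](=[O:2])[C:5](=O)[CH:6]=[C:3]1C1OCCO1>>C/[N:1]=[C:3](\C1OCCO1)[CH:6]=[C:5]=O.[C-:9]#[O+:2]`. The step drawn here, read from left to right, is a loss of carbon monoxide from a pyrrole-2,3-dione to an imidoylketene.

The reactant, `C[N:1]1[C:9](=[O:2])[C:5](=O)[CH:6]=[C:3]1C1OCCO1`, is built on a five-membered ring of one nitrogen and four carbons, read round as N1, C9, C5, C6 and C3. N1 is bonded to C9 and C3 and carries a methyl group outside the ring. C9 is a carbonyl carbon, doubly bonded to O2, and it stands between N1 and C5. C5 is a second carbonyl carbon, doubly bonded to an unlabelled oxygen and joined to C9 on one side and C6 on the other. C6 carries one hydrogen and is doubly bonded to C3. C3 is bonded to N1 and carries a dioxolane ring, a five-membered ring of two oxygens and three carbons, attached through the carbon that lies between its two oxygens.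

The right-hand side holds two species. One is carbon monoxide, `[C-:9]#[O+:2]`, made of C9 and O2. The other is the open chain `C/[N:1]=[C:3](/[CH:6]=[C:5]=O)C1OCCO1`, which holds every remaining atom of the reactant. To reach them, two bonds break, N1-C9 and C9-C5, and both of them are bonds of C9. With these two gone, the only partner left to C9 is O2, and the five-membered ring of the reactant is open. No bond between previously unbonded atoms forms in this step.

The other changes are changes of order. N1-C3 rises to a double bond, the imine of the product. C6-C3 drops to a single bond. C5-C6 rises to a double bond, and C5 becomes the central carbon of the ketene, doubly bonded to C6 and to its oxygen. C9-O2 rises to a triple bond, drawn with a formal negative charge on C9 and a formal positive charge on O2. The methyl group on N1 and the dioxolane ring on C3 stand on the same atoms on both sides of the arrow, and C6 keeps its one hydrogen.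

At B3LYP-D3(BJ)/def2-SVP in the gas phase: electronic energies, counted from the minimum at the reactant end of the path; a bond's progress is the share made of its change in Wiberg bond order between the path's two ends. This step's barrier is 44.6 kcal/mol and its reaction energy +37.5 kcal/mol. The saddle point has N1-C9 at 2.06 Å (bond order 0.34) and C9-C5 at 2.32 Å (bond order 0.22). The 182 steps of its class, computed alike, have a median of 74% for how far the two breaking bonds have come at the saddle point, and eight of ten lie between 71% and 77%; here it is 73% on the mean: this step lies inside that span. Halved at the median of their reaction energies, +37.8 kcal/mol, these steps show a median of 73% at the saddle points of the less uphill half and of 75% in the other half: in this class the bonds have come less far at the saddle points of the less uphill steps; this step is of the less uphill half. Three classes, computed alike and ordered by their median reaction energies, each with that median and, behind it, the median of how far the bonds have come at its saddle points: 32 steps of the kind a 1,3-dipolar cycloaddition of a nitrile ylide to a nitrile: -57.0 kcal/mol, 23%; 2,132 steps of the kind a Claisen-type [3,3]-sigmatropic rearrangement of an allyl vinyl or allyl aryl ether, sulfide or amine: -16.3 kcal/mol, 44%; this step's own class, 182 steps: +37.8 kcal/mol, 74%. In this step's class the bonds have come within 3 points of the class's median in eight of ten or more of the steps: so much to allow for on a next step of the class; less far the less uphill that next step is. On the same geometries the more reliable ωB97M-V/def2-TZVP gives this step a reaction energy of +29.6 kcal/mol. At ωB97M-V/def2-TZVP the median reaction energy for this step's class would be about +29 kcal/mol in place of +37.8 kcal/mol.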